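`C[CH:4](C)[CH:6](N)[O:9]O`

Four atoms make up the ring in which everything happens: C4, H4, C6 and O9. In the reactant `C[CH:4](C)[CH:6](N)[O:9]O` C4 carries two methyl groups and H4, and its neighbour C6 carries the amino group and O9, the inner oxygen of the hydroperoxy group. In the product `C[C:4](C)([O:9]O)[CH2:6]N` the two substituents have changed places: O9 sits on C4 and the former H4 on C6.

Read off the drawings, the list of changes is short. C4-H4 breaks and C6-O9 breaks. C6-H4 forms and C4-O9 forms. The bond between C4 and C6 is drawn single on both sides and runs across the ring of four reacting atoms at the transition state.

Several things are open. Do the four bonds change at one time or in a sequence? Where on the path does the transition state lie? How high is the barrier?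

Some conventions are needed for the walk along the path. For every statement on how much of a bond is there, bond orders are Wiberg bond orders in the IAO basis. For the energies, what follows is electronic energy at B3LYP-D3(BJ)/def2-SVP in the gas phase wherever nothing else is named, with each barrier counted from the minimum at the reactant end of the path.

The walk starts near the reactant end, with an eye on the hydroperoxy group at C6 and on H4 at C4. In the computed path, 25% into the stretch of the path in which the bonds change, the electronic energy at B3LYP-D3(BJ)/def2-SVP in the gas phase stands at 33.8 kcal/mol above the minimum at the reactant end of the path; C6-H4 is 2.06 Å long (bond order 0.01), C4-O9 is 2.54 Å long (0.01), C4-H4 is 1.12 Å long (0.90), C6-O9 is 2.13 Å long (0.48).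

Which of the two breaking bonds moves ahead of the other? On this the calculation is clear: along the path C4-H4 lags behind C6-O9. The same question can be put for the oxygen alone, which has to leave one carbon and arrive at the other. Here along the path C6-O9 changes before C4-O9.

What of the hydrogen, which has its own journey in the opposite direction, from C4 to C6? For its two bonds, along the path C4-H4 and C6-H4 change together.

Where is the top of the path? On the scale used for the points, the transition state comes at 63% of the stretch of the path in which the bonds change. As for its character, judged by how far the bond changes have come, the transition state is central.

How high is that top? The path itself has a barrier of 79.1 kcal/mol in electronic energy above the minimum at the reactant end of the path at B3LYP-D3(BJ)/def2-SVP in the gas phase. A single-point energy on the same geometries yields a barrier of 80.7 kcal/mol in electronic energy above the minimum at the reactant end of the path at ωB97M-V/def2-TZVP//B3LYP-D3(BJ)/def2-SVP in the gas phase.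

Does the path pause anywhere between the departure of the oxygen and its arrival? According to the energy profile, the path runs in one stage.

What remains is the far side of the top. The things to look at there are where H4 now stands between its two carbons, and what distance still separates O9 from C4. On the product side, 76% into the stretch of the path in which the bonds change, the electronic energy at B3LYP-D3(BJ)/def2-SVP in the gas phase stands at 59.5 kcal/mol above the minimum at the reactant end of the path; C6-H4 is 1.17 Å long (bond order 0.80), C4-O9 is 2.13 Å long (0.48), C4-H4 is 1.76 Å long (0.07), C6-O9 is 2.52 Å long (0.02).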